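Look at the step on the board with me: `CO[C:1]1=[CH:8][CH:9]=[CH:6]CC1.CC[C:4]#[C:5]C(=O)OC>>CC[C:4]1=[C:5](C(=O)OC)[C@@H:6]2CC[C@@:1]1(OC)[CH:8]=[CH:9]2`. Seeing these structures, the forecaster thought that the methoxy group on C1 would raise the electron density of the diene and place the strongest nucleophilic character at the remote end, C6. And the alkyne? The forecaster reasoned that the ester group would withdraw electrons and make C4 the more electrophilic alkyne carbon. C5 should then be the less electrophilic one.

Now read the drawing yourself. The ring of the diene has six atoms, with C1 and C6 at the ends of the diene and two methylene carbons closing the ring. The bonds that form are C1-C4 and C6-C5, and you can see at once which ends they join. What did the forecaster make of that pairing? The forecaster judged it electronically less natural. It expected the pairing to cost extra energy on top of what an alkyne must pay to bend out of linearity. It reasoned that bringing two molecules together would add an entropic penalty as well. From these costs the forecaster guessed its barrier.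

How should the two new bonds compare? The forecaster reasoned that C1-C4 would be the longer bond because it builds a quaternary centre at C1. It expected C6-C5 to be shorter because that bond would join the more nucleophilic diene end to the ester-bearing carbon. With one bond fairly advanced and the other still long, the forecaster pictured a transition state roughly midway along the path.

Now let us leave the forecast and turn to the calculation, beginning with a plain description of the step.

The step drawn here, read from left to right, is a Diels-Alder reaction with an alkyne as the dienophile.

Turning an acyl group about its bond to the alkyne carbon can give more than one saddle point, and only one of them is given here, so its barrier is not shown to be the lowest; in a check of twelve reactions of ester and ketone alkynes (b3lyp-d3bj with def2-svp, three starts each, one group turned) two or three were found, the next about as high as the lowest on ten.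

Partner A is `CO[C:1]1=[CH:8][CH:9]=[CH:6]CC1`, which bears C1, C6, C8 and C9, and partner B is `CC[C:4]#[C:5]C(=O)OC`, which bears C4 and C5.

You also need to know how the energies are counted. Unless something else is named, an energy here is a free energy (low modes after Grimme, 1 atm) at M06-2X/def2-TZVP on geometries from B3LYP-D3(BJ)/def2-SVP in the gas phase and a barrier is counted from the separated molecules.

How high is the climb, then? The calculation arrives at a barrier of 36.3 kcal/mol above the separated molecules, in free energy (low modes after Grimme, 1 atm) at M06-2X/def2-TZVP//B3LYP-D3(BJ)/def2-SVP in the gas phase. The blind forecast of 30.0 kcal/mol for the barrier in free energy (low modes after Grimme, 1 atm) above the separated molecules at M06-2X/def2-TZVP//B3LYP-D3(BJ)/def2-SVP in the gas phase was 6.3 kcal/mol too low. The whole step carries a reaction energy that comes to -24.4 kcal/mol between the separate, relaxed molecules of the two sides, in free energy (low modes after Grimme, 1 atm) at M06-2X/def2-TZVP//B3LYP-D3(BJ)/def2-SVP in the gas phase.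

Next, go to the saddle point itself, where the reacting atoms form a ring of six atoms. What do the two new bonds look like there? The optimised structure has C1-C4 measuring 2.43 Å at the transition state. The forecast of 2.45 Å for C1-C4 was 0.02 Å too long, which counts as a hit. And the other bond? Here you find C6-C5 measuring 2.20 Å. The forecast of 2.15 Å for C6-C5 was 0.05 Å too short, which counts as a hit. For comparison, the path ends with C1-C4 measuring 1.54 Å at the product end of the path and C6-C5 measuring 1.52 Å.

Lengths are only one way to follow these bonds, so we need a second measure. By bond order is meant the Wiberg bond order in the IAO basis, by charge the IAO charge, at B3LYP-D3(BJ)/def2-SVP. The saddle point carries C1-C4 with a bond order of 0.22 at the transition state and C6-C5 with a bond order of 0.31.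

What about the bonds of the old framework? The drawn product has C8-C9 as a double bond, C1-C8 and C9-C6 as single bonds, and C4-C5 as a double bond. In the calculation the saddle point has C8-C9 with a bond order of 1.32 at the transition state, C1-C8 with a bond order of 1.46 and C9-C6 with a bond order of 1.51. Between the alkyne carbons you read C4-C5 with a bond order of 2.36.

Which orbital pair should you look at? Partner A has the HOMO of partner A at -5.3 eV at B3LYP-D3(BJ)/def2-SVP, and partner B has the LUMO of partner B at -1.0 eV at B3LYP-D3(BJ)/def2-SVP. The gap from the HOMO of partner A to the LUMO of partner B at B3LYP-D3(BJ)/def2-SVP, 4.3 eV, is smaller than the gap from the HOMO of partner B to the LUMO of partner A at B3LYP-D3(BJ)/def2-SVP, 7.0 eV. How much charge crosses between the molecules? Partner A has given up 0.15 e of charge at the transition state, and partner B has taken up 0.15 e of charge at the transition state.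

Now put the two forming bonds side by side. The calculation assigns them a synchronicity of 0.84 at the transition state. Along the path the bonds change in one stage. C1-C4 has covered 23% of the way to its product bond order at the transition state, and C6-C5 has covered 31% of the way to its product bond order. On average the two forming bonds stand at 27% of their change in bond order.

Where on the path does this saddle point lie? The blind forecast that the transition state would be central does not hold: this is an early transition state.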